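`FC(F)(F)[C:9](=[N+:2]=[N-:1])/[CH:7]=[N:6]/C1OCCO1`

Here is what I see when I draw this one out. C9 carries the trifluoromethyl group and is also the carbon of the diazo group, with N2 bonded to it and N1 at the terminal position. Next to C9 stands C7, a carbon with one hydrogen, and C7 is double-bonded to the imine nitrogen N6. N6 in turn carries a saturated five-membered ring with two oxygens in it, attached through the carbon between those oxygens. N1 and N6 are linked through N2, C9 and C7, so a bond between them closes a ring.

The step as drawn is `FC(F)(F)[C:9](=[N+:2]=[N-:1])/[CH:7]=[N:6]/C1OCCO1>>FC(F)(F)[c:9]1[n:2][n:1][n:6](C2OCCO2)[cH:7]1`. The step drawn here, read from left to right, is a ring closure of an alpha-diazoimine to a 1,2,3-triazole.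

The triazole ring in the product has five atoms, three of them nitrogen. One bond forms as drawn, N6-N1. N6-C7 and C9-N2 drop to single bonds in the drawn product, and C7-C9 rises to a double bond. The trifluoromethyl group stays on C9, and the ring with two oxygens stays on N6, from one side of the arrow to the other. What I want from the calculation is plain: where the transition state lies, and what it costs to get there.

Throughout, unless something else is named, barriers are counted from the minimum at the reactant end of the path and given in electronic energy, in the gas phase, at B3LYP-D3(BJ)/def2-SVP. For the bonds, charges are IAO charges and bond orders are Wiberg bond orders in the IAO basis. The path runs in two stages through a single transition state, with no minimum between them.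

The atoms to watch along the way are N6 and N1. For the N6-N1 contact, the point at 1% of the stretch of the path in which the bonds change has an electronic energy at B3LYP-D3(BJ)/def2-SVP in the gas phase of 5.0 kcal/mol above the minimum at the reactant end of the path, with 2.64 Å for N6-N1 (bond order 0.12).

Where does the transition state lie? The transition state lies at 31% of the stretch of the path in which the bonds change. How far has the bond change come by then? Judged by how far the bond change has come at the transition state, 20% (under 40% early, over 60% late), the transition state is early; the per cent of the stretch says where it lies on the way, which is another measure. How high is that transition state? The climb comes out as a barrier that comes to 6.4 kcal/mol above the minimum at the reactant end of the path, in electronic energy at B3LYP-D3(BJ)/def2-SVP in the gas phase. Beside it stands a barrier that comes to 8.6 kcal/mol above the minimum at the reactant end of the path, in electronic energy at ωB97M-V/def2-TZVP//B3LYP-D3(BJ)/def2-SVP in the gas phase.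

At what point of the stretch does the new bond reach the middle of its change? N6-N1 has made half of its change by 64% of the stretch of the path in which the bonds change.

For N6 and N1 once more, the point at 96% of the stretch of the path in which the bonds change has an electronic energy at B3LYP-D3(BJ)/def2-SVP in the gas phase of 10.9 kcal/mol below the minimum at the reactant end of the path, with 1.47 Å for N6-N1 (bond order 1.12). The point at 96% of that stretch is not the path's end: its energy stands 10.2 kcal/mol above the minimum at the product end of the path. The full step comes with a reaction energy that comes to -21.1 kcal/mol between the minima at the two ends of the path, in electronic energy at B3LYP-D3(BJ)/def2-SVP in the gas phase.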